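What barrier does this step have in two kinds of calculation, and what should I allow for on a next step like it?

Let us start patiently from the drawing, `N/[CH:7]=[N:6]\[C:3](O)=[CH2:1]>>N[C@@H:7]1[N:6]=[C:3](O)[CH2:1]1`, where an amino group sits on C7, a hydroxyl group sits on C3, and C1 is a methylene end. Sorted by what happens to the bonds, this step stands with steps that start from one molecule, from a public data set, recomputed alike, in which likewise a carbon-carbon bond forms, a carbon-nitrogen single bond becomes a double bond, a carbon-carbon double bond becomes a single bond and a carbon-nitrogen double bond becomes a single bond. Membership goes by the changing bonds and by which of them share an atom, not by what else the molecule bears; the largest member has 10 non-hydrogen atoms.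

The reactant is an open chain whose backbone runs C1, C3, N6, C7. One double bond joins C1 to C3, a second joins N6 to C7, and the single bond C3-N6 stands between them. C7 carries one hydrogen beside its amino group, and N6 carries none. The two ends of this backbone, C1 and C7, are three bonds apart.

Now read across the arrow. The two ends meet: C7-C1 forms. C3-C1 drops to a single bond, C7-N6 drops to a single bond, and C3-N6 rises to a double bond. What is new in the product is a four-membered ring of C1, C3, N6 and C7. Within it C1 is a methylene between two carbons, C3 bears the hydroxyl group on a carbon-nitrogen double bond, and C7 is a stereocentre as drawn, with its amino group and one hydrogen.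

Geometries from B3LYP-D3(BJ)/def2-SVP; on them electronic energies in the gas phase, barriers from the minimum at the reactant end of the path. 43.3 kcal/mol at B3LYP-D3(BJ)/def2-SVP, 42.9 kcal/mol at ωB97M-V/def2-TZVP: this step's barrier moves by -0.4 kcal/mol between the two. Among the 289 steps of its class computed alike the median move is -0.8 kcal/mol; between -3.4 kcal/mol and +0.7 kcal/mol lie eight of ten: this step lies inside that span. A median move of -0.8 kcal/mol is less than the scatter around it: the allowance counts for more than the median; the barrier at ωB97M-V/def2-TZVP of a next step computed alike is estimated by its barrier at B3LYP-D3(BJ)/def2-SVP with the class's median added, give or take 2.6 kcal/mol: eight of ten or more of the counted steps lay inside. This step's own barriers, 43.3 kcal/mol at B3LYP-D3(BJ)/def2-SVP and 42.9 kcal/mol at ωB97M-V/def2-TZVP, differ by 0.4 kcal/mol; once the median is added the distance is 0.4 kcal/mol (the sum: 42.5 kcal/mol): within the allowance. This step is itself among the 289 steps counted.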